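In `C[N:8]1[C:7](=O)[CH:6](C)[C:4]1=O>>C[CH:6]=[C:7]=O.C[N:8]=[C:4]=O`, do C6-C4 and N8-C7 have to be broken, which bonds are made in their place, and how far is the barrier of such a step corrected?

In this step a carbon-carbon bond breaks, a carbon-nitrogen bond breaks, a carbon-carbon single bond becomes a double bond and a carbon-nitrogen single bond becomes a double bond; the steps of its class, steps that start from one molecule, taken from two public data sets and computed anew, all share this pattern of bonds between the same elements. For the class it counts which bonds change and which of them share an atom, nothing else in the molecule; no member has more than 9 non-hydrogen atoms.

Let us read it off the drawing. The reactant is one molecule, a four-membered ring of N8, C7, C6 and C4. N8 carries a methyl group and is bonded to both C7 and C4. C7 and C4 each carry a carbonyl oxygen, and they flank C6, which carries a methyl group and one hydrogen. C6-C4 breaks and N8-C7 breaks, and these are opposite sides of the ring. C6-C7 rises to a double bond, and N8-C4 rises to a double bond. At the saddle point the reacting atoms form a ring of four atoms. The products are two molecules: methylketene, where C6 bears its methyl group and hydrogen and C7 stands between double bonds to C6 and to oxygen, and methyl isocyanate, where N8 bears its methyl group and C4 stands between double bonds to N8 and to oxygen.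

The two barriers are taken from the minimum at the reactant end of the path; one level serves throughout, B3LYP-D3(BJ)/def2-SVP in the gas phase, for geometries and harmonic frequencies too; in this class one molecule passes through the saddle point. No vibration is ever at rest; what all of them keep at absolute zero is the zero-point energy, and its change enters the barrier. For this step the calculation gives 52.4 kcal/mol in electronic energy and 49.6 kcal/mol with zero-point energy: its correction is -2.8 kcal/mol. 77 of this class's steps give a median correction of -3.1 kcal/mol; their middle four fifths span -3.9 kcal/mol to -1.9 kcal/mol; the step told here lies inside that range. The rule to carry over: electronic barrier less 3.1 kcal/mol gives the barrier with zero-point energy, within 1.2 kcal/mol for at least four in five counted steps. Here: 49.3 kcal/mol with the median correction, 49.6 kcal/mol by the calculation: 0.3 kcal/mol apart, inside the margin.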